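What do these two molecules carry at their reacting atoms, and which bonds change between them?

Start with the drawing itself and the groups on and beside the reacting atoms: `C1CC1[C:1]([CH:8]=[CH2:9])=[CH2:4].N#C[C:2]#[C:5]C#N>>N#C[C:2]1=[C:5](C#N)[CH2:4][C:1](C2CC2)=[CH:8][CH2:9]1`. As drawn, from left to right, this step is a Diels-Alder reaction with an alkyne as the dienophile.

The diene, `C1CC1[C:1]([CH:8]=[CH2:9])=[CH2:4]`, is a chain of four carbons, C4, C1, C8 and C9, with double bonds at C1-C4 and C9-C8 and a single bond at C8-C1. The two ends of the chain, C4 and C9, are methylene ends: each carries two hydrogens and no other group. The inner carbon C8 carries one hydrogen. The inner carbon C1 carries a cyclopropyl group, a three-membered ring of carbons. C1 is bonded directly to C4 and reaches C9 through C8.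

The alkyne, `N#C[C:2]#[C:5]C#N`, has its triple bond between C2 and C5. Each of these two carbons bears one cyano group and no hydrogen, and the molecule reads the same from either end.

Now for the bonds. Two new single bonds form: C9-C2 joins one end of the diene to one alkyne carbon, and C4-C5 joins the other end to the other alkyne carbon. Within the diene, C8-C1 rises to a double bond, C9-C8 drops to a single bond, and C1-C4 drops to a single bond. In the alkyne, C2-C5 goes from a triple bond to a double bond.

The product, `N#C[C:2]1=[C:5](C#N)[CH2:4][C:1](C2CC2)=[CH:8][CH2:9]1`, has a new six-membered ring of carbons. The cyano groups stand on the neighbouring ring carbons C2 and C5, the cyclopropyl group stands on C1, C8 bears one hydrogen, and C4 and C9 bear two hydrogens each.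

B3LYP-D3(BJ)/def2-SVP for energies, geometries and harmonic frequencies alike, ideal gases at 298.15 K and 1 atm each; in this class two molecules meet at the saddle point, and barriers count from the separated molecules. The Gibbs free energy of activation is the electronic barrier plus the changes in zero-point energy and thermal enthalpy, plus the entropy term, which is minus the temperature times the change in entropy. This reaction's barrier: 8.8 kcal/mol in electronic energy, 20.5 kcal/mol in free energy; the correction is +11.7 kcal/mol. The entropy term alone comes to +11.4 kcal/mol: at the saddle point two molecules move as one unit, and free motion has turned into vibration. 78 reactions counted for the class: a median correction of +12.2 kcal/mol, four in five between +11.3 kcal/mol and +12.6 kcal/mol; here it lies inside that range. What to try on a further reaction of the class: add 12.2 kcal/mol, allow a margin of 0.9 kcal/mol; at least four cases in five stayed inside that. This reaction's own sum, 21.0 kcal/mol, misses the computed 20.5 kcal/mol by 0.5 kcal/mol: inside the margin.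

How often such an estimate holds was counted on some computed cases of the class; for further cases it may hold less often.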